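`C[C:4]([NH:1][c:2]1ccc(S(=O)(=O)NC(=O)Nc2ccc(C(F)(F)F)cc2)cc1)=[O:5]`
`Cn1c[c:6]([NH:11][C:8]([c:9]2c(Cl)ccc[c:7]2Cl)=[O:10])c(C(=O)NC2CCN(C(=O)c3c(Cl)cccc3Cl)CC2)n1`

The part that moves is the bond from a carbonyl carbon to an amide nitrogen: C4-N1 in `C[C:4]([NH:1][c:2]1ccc(S(=O)(=O)NC(=O)Nc2ccc(C(F)(F)F)cc2)cc1)=[O:5]` (case A) and C8-N11 in `Cn1c[c:6]([NH:11][C:8]([c:9]2c(Cl)ccc[c:7]2Cl)=[O:10])c(C(=O)NC2CCN(C(=O)c3c(Cl)cccc3Cl)CC2)n1` (case B). The step, each time, is a rotation around the carbon-nitrogen bond in an N-aryl amide. In each drawing the nitrogen bears a hydrogen, H1 or H11, and an aromatic ring carbon, C2 or C6, and the carbonyl carbon bears its oxygen, O5 or O10. The neighbours differ: in case A the carbonyl carbon holds a methyl group and C2 belongs to a benzene ring, while in case B C8 holds C9 of a benzene ring with a chlorine on each side, and C6 belongs to a pyrazole ring whose neighbouring carbon bears a further amide group. A neural network potential named OrbMol v2 produced the energies and coordinates.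

Case A comes first, with the methyl group and O5 staying on C4 while the nitrogen end turns. C2 and H1 of case A trade places: C2 is on the side of O5 at the start, H1 at the end. N1-C2 of case A turns as well on the way. C4-N1 of case A reads 1.45 Å at the saddle, against 1.38 Å at the start and 1.38 Å at the end. The zero is the starting form, with gas-phase electronic energy. The computation gives a barrier of 15.3 kcal/mol for case A. A single starting conformer stands behind each barrier. The step of case A ends 3.2 kcal/mol above its start.

Case B follows, with C9 and its chlorines staying on C8 and the pyrazole ring staying on N11. C6 and H11 of case B trade places: C6 is on the side of O10 at the start, H11 at the end. A turn about C6-N11 of case B comes with the motion. At the start the dihedral angle O10-C8-N11-H11 of case B is about 180°, at the transition state 61°, at the end about 15°. The torsion angle O10-C8-N11-C6 of case B reads -66° at the saddle point, against about 5° at the start and about 175° at the end. At the transition state C8-N11 of case B comes to 1.43 Å; it is 1.35 Å at the start and 1.36 Å at the end. At the transition state both groups on N11 of case B lean toward O10, one on each face of the carbonyl plane; the total of the bond angles around N11 of case B goes from 360° at the start to about 340° in the transition structure and to 356° at the end. At the transition state the twist about C8-C9 (zero when flat) of case B comes to about 60°; it is about 85° at the start and about 80° at the end. C8-C9 of case B is 1.51 Å at all three points. The path climbs to a saddle point 22.0 kcal/mol above the start for case B. A single way over the top was computed per molecule, and more may exist. Counted from the start, the final form of case B is 1.9 kcal/mol higher. The potential imitates ωB97M-V/def2-TZVPD. The energies also give 20.1 kcal/mol for the reverse step of case B.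

From case A to case B the barrier goes up by 6.7 kcal/mol. At the far end of its benzene ring, case A carries a sulfonyl urea ending in another benzene ring with a trifluoromethyl group, and case B carries, through its further amide, a piperidine ring whose nitrogen bears a dichlorobenzoyl group. These molecules differ in more than the groups beside the axis.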